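`CC(C)[C:5]1=[CH:7][C@H:2]([B:6]2OCCO2)[CH:4]=[CH:8]1`

I start with the drawing. The carbon ring has five atoms. C2 is the one saturated ring atom: it bears a hydrogen and the boron B6, and B6 sits in its own ring with two oxygens. C2 has C7 and C4 as neighbours. C5 carries the isopropyl group and is bonded to C7 and C8. The drawn double bonds are C5-C7 and C4-C8.

I write the step out: `CC(C)[C:5]1=[CH:7][C@H:2]([B:6]2OCCO2)[CH:4]=[CH:8]1>>CC(C)[C:5]1=[CH:8][C@@H:4]([B:6]2OCCO2)[CH:2]=[CH:7]1`.

The step drawn here, read from left to right, is a [1,5]-sigmatropic shift of a boryl group around a cyclopentadiene ring. The two sides of this step are mirror images of one molecule, which a drawing without stereo marks does not show: the step is degenerate.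

Now I read the bonds. B6-C2 breaks and B6-C4 forms. C4-C8 drops to a single bond and C8-C5 rises to a double bond. C5-C7 drops to a single bond and C2-C7 rises to a double bond.

Next, the saddle point of this step. How high does it stand? Which number do I call the barrier? From which zero do I count?

The setting, unless another is named: electronic energy, ωB97M-V/def2-TZVP//B3LYP-D3(BJ)/def2-SVP, the gas phase, with a barrier measured from the reactant at its lowest located minimum.

The calculation finds a 13.9 kcal/mol barrier at ωB97M-V/def2-TZVP//B3LYP-D3(BJ)/def2-SVP in the gas phase, in electronic energy, above the reactant at its lowest located minimum.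

I walk through the kinds of energy now, one at a time. Zero-point energy is my next stop, with a 13.1 kcal/mol barrier at ωB97M-V/def2-TZVP//B3LYP-D3(BJ)/def2-SVP in the gas phase, in electronic energy with zero-point energy, above the reactant at its lowest located minimum. Enthalpy comes next, with a 12.7 kcal/mol barrier at ωB97M-V/def2-TZVP//B3LYP-D3(BJ)/def2-SVP in the gas phase, in enthalpy, above the reactant at its lowest located minimum. Then I reach a 14.0 kcal/mol barrier at ωB97M-V/def2-TZVP//B3LYP-D3(BJ)/def2-SVP in the gas phase, in free energy (harmonic, 1 atm), above the reactant at its lowest located minimum. I change the standard state and note a 14.0 kcal/mol barrier at ωB97M-V/def2-TZVP//B3LYP-D3(BJ)/def2-SVP in the gas phase, in free energy (harmonic, 1 M), above the reactant at its lowest located minimum.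

The treatment of low modes after Grimme places each vibration's entropy between that of a harmonic oscillator and that of a free rotor, closer to the rotor the softer the vibration, and it leaves zero-point energy and enthalpy harmonic. With that treatment I arrive at a 13.5 kcal/mol barrier at ωB97M-V/def2-TZVP//B3LYP-D3(BJ)/def2-SVP in the gas phase, in free energy (low modes after Grimme, 1 atm), above the reactant at its lowest located minimum. Its standard state can change too, and I note a 13.5 kcal/mol barrier at ωB97M-V/def2-TZVP//B3LYP-D3(BJ)/def2-SVP in the gas phase, in free energy (low modes after Grimme, 1 M), above the reactant at its lowest located minimum.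

One question is left: from where do I count? So far every count began at the zero named at the outset. The minimum at the reactant end of the path is a starting point of its own. That zero brings a 13.9 kcal/mol barrier at ωB97M-V/def2-TZVP//B3LYP-D3(BJ)/def2-SVP in the gas phase, in electronic energy, above the minimum at the reactant end of the path.

Where does the step lead?

The calculation reports a reaction energy of 0.2 kcal/mol at B3LYP-D3(BJ)/def2-SVP in the gas phase, in electronic energy, between the minima at the two ends of the path.

It also reports a reaction energy of 0.2 kcal/mol at ωB97M-V/def2-TZVP//B3LYP-D3(BJ)/def2-SVP in the gas phase, in electronic energy, between the minima at the two ends of the path.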